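How far along its path does the saddle point lie when a carbonyl oxide adds water, and does this step go with its class?

Begin at the reactant end of the path, where no bond has started to change, and take the reaction as drawn: `N#Cc1cccc([C:2](c2cccc(C#N)c2)=[O+:3][O-:1])c1.[OH2:6]>>N#Cc1cccc([C:2](c2cccc(C#N)c2)([O:3][OH:1])[OH:6])c1`. As drawn, from left to right, this step is a gas-phase addition of the O-H bond of a single water or alcohol molecule across a carbonyl oxide.

Go through the carbonyl oxide atom by atom. C2 is its central carbon, and it carries no hydrogen: its three neighbours are two aryl rings and O3. The two rings are alike. Each is a benzene ring joined to C2 through one ring carbon, with a cyano group meta to that point of attachment. The ring carbons right beside the point of attachment carry only hydrogen. C2 is drawn doubly bonded to O3. O3 has a formal positive charge and is singly bonded to O1, a terminal oxygen with a formal negative charge. C2, O3 and O1 make up the carbonyl oxide unit, and its two formal charges stand on neighbouring oxygens. The other partner is water: O6 with H6 and one unnamed hydrogen.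

Now the bonds. Two bonds form. C2-O6 joins the oxygen of water to the central carbon, and O1-H6 places a hydrogen of water on the terminal oxygen. One bond breaks, O6-H6, and H6 passes from O6 to O1 in the same step. C2-O3 drops to a single bond. O3 and O1 stay singly bonded to each other on both sides of the arrow, and the unnamed hydrogen stays on O6.

Read the product the same way. C2 has four single bonds: to the two rings, to O6 and to O3. O6 with its remaining hydrogen is a hydroxy group on C2. O3, O1 and H6 make up a hydroperoxy group on the same carbon. The formal charges on O3 and O1 are gone, and every atom of both partners ends up in this one product. The cyano groups and both rings come through unchanged as drawn.

Energies are electronic, at B3LYP-D3(BJ)/def2-SVP in the gas phase, counted from the complex of the two partners; how far a bond has come means the share made of its change in Wiberg bond order between the path's two ends. 8.4 kcal/mol is the barrier, -29.6 kcal/mol the reaction energy. At the saddle point C2-O6 measures 2.02 Å (bond order 0.33), O1-H6 measures 1.37 Å (bond order 0.33) and O6-H6 measures 1.12 Å (bond order 0.56). There the three forming and breaking bonds have come 32% of their way on the mean; in its class, 79 steps computed alike, the median is 27% and eight of ten lie between 20% and 32%: this step lies at the upper edge of that span, within a point of its end. Of these steps the half with a reaction energy of -31.0 kcal/mol or under has its saddle points at a median of 23%, the other half at 29%: in this class the bonds have come less far at the saddle points of the more downhill steps; this step is of the less downhill half. Three classes, computed alike and ordered by their median reaction energies, each with that median and, behind it, the median of how far the bonds have come at its saddle points: 259 steps of the kind a loss of carbon dioxide from a dioxazolone to an isocyanate (the Lossen type): -46.1 kcal/mol, 45%; this step's own class, 79 steps: -31.0 kcal/mol, 27%; 648 steps of the kind a [1,5]-sigmatropic hydrogen shift: -1.4 kcal/mol, 49%. A next step of this step's class has 7 points to allow for around the class's median: eight of ten or more of its steps keep within that; less far the more downhill that next step is.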